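Question: for the exchange `C[NH:8][CH3:4].N[NH:2][CH:6]=O>>N[NH:2][CH3:4].C[NH:8][CH:6]=O`, how high is the barrier, how long are the two forming bonds at the saddle point, and where does the transition state stand between the two sides?

The forecaster could see the drawn structures, the four bonds that change, the method and the medium; it could see no number from the calculation. The reactants are `C[NH:8][CH3:4]` and `N[NH:2][CH:6]=O`, the products `N[NH:2][CH3:4]` and `C[NH:8][CH:6]=O`. Between these pictures a methyl group and a formyl group change places on two nitrogen atoms. C4-N2 forms and N8-C6 forms. C4-N8 breaks and N2-C6 breaks. The four reacting atoms, N8, C4, N2 and C6, make up a ring of four at the transition state.

The forecaster reasoned that an exchange around four centres should be costly in electronic terms. It pictured the methyl carbon between two nitrogen atoms with both partial bonds forced into a small ring angle, and it judged that this would be worse than a displacement in a straight line. The forecaster thought the formyl carbon would have to take on a shape close to tetrahedral with both nitrogen atoms attached. It assumed that the stabilisation of the amide by its nitrogen would be given up at the transition state and would offer no help to the barrier. The forecaster argued that neither nitrogen could make up for the poor overlap in the ring, so it expected a very high barrier. On the position, the forecaster judged the two sides to be close in energy and the ring to be symmetric, so it expected a central transition state. On the lengths, it expected the partial bond from the methyl carbon to N2 to be long. The forecaster thought the partial bond from the formyl carbon to N8 would be somewhat shorter, because a carbonyl carbon should accept a nucleophile at a closer distance.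

Now the geometry of the saddle point. The calculation gives 2.16 Å for C4-N2 and 1.52 Å for N8-C6 and 2.12 Å for C4-N8 and 1.56 Å for N2-C6 at the transition state. The two bonds to the methyl carbon and the two bonds to the formyl carbon can be set side by side: N8-C6 at the transition state, 1.52 Å, is shorter than C4-N2, 2.16 Å, and N2-C6 at the transition state, 1.56 Å, is shorter than C4-N8, 2.12 Å.

A word on definitions is needed next: charges are IAO charges and bond orders are Wiberg bond orders in the IAO basis, at B3LYP-D3(BJ)/def2-SVP on the data set's geometries. For the forming pair, the bond order of N8-C6 at the transition state, 0.83, is larger than that of C4-N2, 0.41. For the breaking pair, the bond order of N2-C6 at the transition state, 0.78, is larger than that of C4-N8, 0.43. On how far each forming bond has come: C4-N2 has made 40% of its change in bond order at the transition state, and N8-C6 has made 68% of its change in bond order. On the breaking bonds: C4-N8 has made 58% of its change in bond order, and N2-C6 has made 37% of its change in bond order. Over the whole ring, on average the four forming and breaking bonds stand at 51% of their change in bond order.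

The question of height comes next, and a convention goes with it: what follows is electronic energy at B3LYP-D3/TZVP in the gas phase wherever nothing else is named, with each barrier counted from the separate reactants, each as the data set optimised it on its own. The energies are the RGD1 data set's own, at B3LYP-D3/TZVP; the set assigned the saddle point to this reaction with a trained classifier and reports no path followed from it at a DFT level; bond orders and charges are ours, at B3LYP-D3(BJ)/def2-SVP on the data set's geometries. For the forward direction the calculation gives a 77.4 kcal/mol barrier in electronic energy at B3LYP-D3/TZVP in the gas phase (above the separate reactants, each as the data set optimised it on its own). The balance of the two sides comes out as a -1.0 kcal/mol reaction energy in electronic energy at B3LYP-D3/TZVP in the gas phase (between the molecules of the two sides, each as the data set optimised it on its own). For the back reaction the calculation gives a reverse barrier of 78.4 kcal/mol in electronic energy at B3LYP-D3/TZVP in the gas phase (above the separate products, each as the data set optimised it on its own).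

The verdicts go item by item. On the barrier: the blind forecast of 66.0 kcal/mol for the barrier in electronic energy at B3LYP-D3/TZVP in the gas phase (above the separate reactants, each as the data set optimised it on its own) came out 11.4 kcal/mol too low. On the bond to the methyl carbon: the blind forecast of 2.05 Å for C4-N2 at the transition state came out 0.11 Å too short, which counts as a hit. On the bond to the formyl carbon: the forecast of 1.85 Å for N8-C6 came out 0.33 Å too long. On the position of the transition state: the blind forecast that the transition state would be central holds: this is a central transition state.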